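`CCC(=O)[C:4]1=[CH:2][C@H:5](C)[C:1](=[O:9])[CH2:8]1`

C5-C1 and C8-C1 are the two bonds to look at in this reaction: `CCC(=O)[C:4]1=[CH:2][C@H:5](C)[C:1](=[O:9])[CH2:8]1>>CCC(=O)[C:4](/[CH:2]=[CH:5]\C)=[CH2:8].[C-:1]#[O+:9]`. The step drawn here, read from left to right, is a cheletropic loss of carbon monoxide from a cyclic ketone to a diene.

What are you starting from? The reactant is `CCC(=O)[C:4]1=[CH:2][C@H:5](C)[C:1](=[O:9])[CH2:8]1`, a five-membered ring made of C1, C5, C2, C4 and C8. C1 is the ring's ketone carbon: it is doubly bonded to O9 and joined to C5 and to C8. Walk round the ring from there. C5 bears one hydrogen and a methyl group, and it is a stereocentre as drawn. C2 bears one hydrogen and is doubly bonded to C4. C4 bears the propanoyl group, and C8 is a ring methylene carbon that closes the circle back to C1. You can see a second ketone group in the propanoyl chain, outside the ring, and none of its bonds is on the list of changes.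

What has to happen at C1? C5-C1 breaks and C8-C1 breaks, and C1 departs with O9 as carbon monoxide, `[C-:1]#[O+:9]`, in which C1-O9 is drawn as a triple bond.

And what remains? It is the open-chain diene `[CH2:8]=[C:4](/[CH:2]=[CH:5]\C)C(=O)CC`. C5-C2 rises to a double bond, C4-C8 rises to a double bond, and C2-C4 drops to a single bond. C8 is now a methylene end, C4 still bears the propanoyl group, and C5 is no longer a stereocentre. The new C5-C2 double bond is drawn cis, with C4 and the methyl group on the same side.

Both barriers are electronic energies in the gas phase, counted from the reactant at its lowest located minimum, on geometries from B3LYP-D3(BJ)/def2-SVP. Between M06-2X/def2-TZVP and ωB97M-V/def2-TZVP this step's barrier moves by +2.3 kcal/mol: from 58.1 kcal/mol to 60.4 kcal/mol. That move has a median of +2.4 kcal/mol in its class (378 steps computed alike) and runs from +2.0 kcal/mol to +2.7 kcal/mol in eight of ten: this step lies inside that span. A next step of this class computed alike: its barrier at M06-2X/def2-TZVP plus the class's median, give or take 0.4 kcal/mol, is what to expect at ωB97M-V/def2-TZVP: it held in eight of ten or more of these steps. This step's own sum, 60.5 kcal/mol, misses its barrier at ωB97M-V/def2-TZVP by 0.1 kcal/mol: within the allowance.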